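`C[C:5](=O)[N:1](C)/[CH:4]=[N:6]/c1cccc(C#N)c1`

A methyl group and an acetyl group sit on N1 in the reaction `C[C:5](=O)[N:1](C)/[CH:4]=[N:6]/c1cccc(C#N)c1>>C[C:5](=O)[N:6](c1cccc(C#N)c1)/[CH:4]=[N:1]/C`. As drawn, from left to right, this step is a 1,3-shift of an acyl group between the two nitrogens of an amidine.

In the reactant, N1 is bonded to three carbon atoms: the methyl carbon, the carbonyl carbon C5 of the acetyl group, and C4. C5 carries a doubly bonded oxygen and a methyl group besides its bond to N1. C4 bears one hydrogen and stands between the two nitrogens, joined to N1 by a single bond and to N6 by a double bond. N6 has two neighbours in the reactant, C4 and a phenyl ring, and that ring has a cyano group meta to N6.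

Read from left to right, C5-N1 breaks and C5-N6 forms. N1-C4 rises to a double bond, and C4-N6 drops to a single bond. In the product, N6 is the nitrogen with three carbon neighbours: the ring carbon, the acetyl carbon C5 and C4. N1 now has two neighbours, its methyl carbon and C4, which bears its hydrogen as before. Neither structure carries a formal charge, and the two are isomers.

One level serves throughout, B3LYP-D3(BJ)/def2-SVP, and the energies are electronic; the zero of every barrier is the reactant at its lowest located minimum; the structures are the gas-phase ones throughout, and a solvent model is laid on them in single-point calculations. This step's barrier stands at 39.1 kcal/mol in the gas phase and at 38.6 kcal/mol in a conductor-like polarizable continuum model of toluene, a shift of -0.5 kcal/mol with the change of medium. With 86 steps of this class counted, the barrier shifts by a median of -1.1 kcal/mol, in eight of ten steps by -2.0 kcal/mol to -0.4 kcal/mol; this step is one of the counted; it lies within that span. For a further step that belongs to this class, take 1.1 kcal/mol off its barrier in the gas phase to estimate the one in the conductor-like model of toluene; the margin that goes with the estimate is 0.9 kcal/mol (so far does the span reach from its median); that margin is on the change of medium alone; the margin of this class is larger than half of its median shift (0.9 kcal/mol against 1.1 kcal/mol): in eight of ten counted steps the barrier shifts the same way, by -2.0 kcal/mol at one end and -0.4 kcal/mol at the other. Worked through for this step, 39.1 kcal/mol less 1.1 kcal/mol equals 38.0 kcal/mol; computed in the conductor-like model of toluene, the barrier is 38.6 kcal/mol, and that leaves 0.6 kcal/mol, inside the margin; had nothing been taken off, only 0.5 kcal/mol would lie between the two: this step is served better without the rule.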